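In `[CH:6]#[C:1]C(C)(C)C(=O)C(F)(F)F` the alkyne is terminal: C6 bears one hydrogen, and C1 is joined to a quaternary carbon that carries two methyl groups and a trifluoroacetyl group. The partner `C[S:2][OH:4]` has a methyl group on S2; S2 is singly bonded to O4, and O4 bears H4. The reaction as drawn is `CC(C)(C(=O)C(F)(F)F)[C:1]#[CH:6].C[S:2][OH:4]>>CC(C)(C(=O)C(F)(F)F)/[CH:1]=[CH:6]/[S@@:2](C)=[O:4]`. The step drawn here, read from left to right, is a syn addition of a sulfenic acid to an alkyne over five centres, giving the vinyl sulfoxide. The O4-H4 bond breaks, and H4 ends on C1, where the C1-H4 bond forms. At the terminal carbon the C6-S2 bond forms. The triple bond C1-C6 of the alkyne is a double bond in the product. There C1 bears the former H4 and the quaternary carbon, C6 bears its hydrogen and S2, and the quaternary carbon and S2 stand trans across the double bond. S2 now carries the methyl group, C6 and O4, with O4 drawn doubly bonded to it, and it is a stereocentre of the configuration drawn. Electronic energies in the gas phase, barriers from the separated molecules; both levels on geometries from B3LYP-D3(BJ)/def2-SVP. From B3LYP/def2-SVP to B3LYP-D3(BJ)/def2-SVP this step's barrier goes from 12.8 kcal/mol to 6.4 kcal/mol: by -6.4 kcal/mol. Its class, 338 steps computed alike, has a median of -6.4 kcal/mol for that change, with eight of ten from -9.1 kcal/mol to -5.1 kcal/mol: this step lies inside that span. For a next step of this class computed alike, add the class's median to its barrier at B3LYP/def2-SVP and allow 2.7 kcal/mol either way for the barrier at B3LYP-D3(BJ)/def2-SVP: eight of ten or more of the steps counted came within the allowance. This step's own barriers, 12.8 kcal/mol at B3LYP/def2-SVP and 6.4 kcal/mol at B3LYP-D3(BJ)/def2-SVP, differ by 6.4 kcal/mol; the median puts the sum at 6.4 kcal/mol, a distance of 0.0 kcal/mol: within the allowance. This step is itself among the 338 steps counted.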